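`N#C[C:2]1=[C:9](c2ccc(Br)cc2)[C@@H:7]2O[C@H:1]1[CH:5]=[CH:4]2`

The bonds that have to be broken are C7-C9 and C1-C2, and the reaction as drawn is `N#C[C:2]1=[C:9](c2ccc(Br)cc2)[C@@H:7]2O[C@H:1]1[CH:5]=[CH:4]2>>N#C[C:2]#[C:9]c1ccc(Br)cc1.o1[cH:7][cH:4][cH:5][cH:1]1`. As drawn, from left to right, this step is a retro-Diels-Alder loss of an alkyne from a 7-oxanorbornadiene to a furan.

What is the starting molecule? It is a bicycle with six ring carbons and one ring oxygen. C1 and C7 are the bridgeheads, and each bears one hydrogen. The oxygen links them directly as a one-atom bridge. The second bridge is C5 and C4, joined by a double bond, with C5 on C1 and C4 on C7. The third bridge is C2 and C9, also joined by a double bond, with C2 on C1 and C9 on C7.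

What sits on these bridges? C2 carries the cyano group. C9 carries a phenyl ring with a bromine para to the point of attachment. C4 and C5 each bear one hydrogen.

What do the two breaking bonds separate? C7-C9 ties one bridgehead to the aryl-bearing carbon, and C1-C2 ties the other bridgehead to the cyano-bearing carbon. With both gone, the C2 and C9 pair stands apart as a molecule of its own.

What is new in the two products? In the alkyne, C2-C9 is a triple bond, and C2 now bears the cyano group as its one substituent, C9 the bromophenyl ring. The furan is a five-membered ring of the oxygen and four carbons. In it, C7-C4 rises to a double bond, C5-C1 rises to a double bond, and C4-C5 drops to a single bond.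

The two barriers are taken from the reactant at its lowest located minimum; one level serves throughout, B3LYP-D3(BJ)/def2-SVP, for geometries and harmonic frequencies too; free energies are for an ideal gas at 1 atm, 298.15 K; in this class one molecule passes through the saddle point. To reach a free energy of activation the electronic barrier is corrected for zero-point energy, for thermal enthalpy and, through minus the temperature times its change, for entropy. The electronic barrier of this step, 33.0 kcal/mol, becomes 29.7 kcal/mol in free energy: the correction amounts to -3.3 kcal/mol. -1.5 kcal/mol is the entropy term by itself: translation and nearly all rotation of the single molecule carry through to the saddle point unchanged. The class is counted over 222 steps: their median correction is -3.8 kcal/mol, and four in five of them fall between -4.3 kcal/mol and -3.0 kcal/mol; the step told here lies inside that range. With only the electronic barrier of a further step in hand: take off 3.8 kcal/mol, keep 0.8 kcal/mol as margin; at least four of five counted steps lay inside. Here: 33.0 kcal/mol less 3.8 kcal/mol leaves 29.2 kcal/mol, against 29.7 kcal/mol computed: 0.5 kcal/mol apart, inside the margin.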